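How high is the barrier when an amide turns about its carbon-nitrogen bond and the nitrogen carries an aromatic ring? The answer starts from a pair of drawings: `O(c1cc(cc([C@H]2C(NC(NC(C)(C)C)=O)=Nc3c[c:5]([N:2]([C:6](=[O:1])[CH3:3])[CH2:4]CCCO)[n:7]cc3C2)c1)OC)C`, molecule A, and `c1cc[c:8]([N:11]([CH2:9]c2c(cccc2)OC)[C:10]([CH2:12]F)=[O:13])c(Oc2ccccc2)n1`, molecule B. In each the step is a turn about the bond from carbon to nitrogen in an N-aryl amide. At both axes the carbonyl carbon is joined to a nitrogen that also bears a methylene carbon and a carbon of a pyridine ring. The neural network potential OrbMol v2 gave geometries and energies. At the axis itself, C6 carries the methyl carbon C3, whereas C10 carries C12, a methylene carbon with fluorine attached. The methylene carbon C4 opens a chain ending in a hydroxyl group, whereas C9 links the nitrogen to a methoxyphenyl ring. The ring neighbour of C5 is N7, whereas the ring carbon beside C8 holds a phenoxy group. Farther out, the pyridine ring of molecule A is fused to a further ring that bears a dimethoxyphenyl group and a urea ending in a tert-butyl group. The molecules differ in more than the groups beside the axis. C4 and C5 of molecule A trade places: C4 is on the side of O1 in the starting form, C5 in the final form. Gas-phase electronic energy is meant, measured from the starting form. The calculation returns a 12.5 kcal/mol barrier for molecule A. One starting conformer of each molecule was followed. The end of molecule A lies 1.4 kcal/mol above the start, which leaves a barrier of 11.1 kcal/mol for the way back of molecule A. A pair of torsions follows the turn. In the starting form the torsion O1-C6-N2-C4 of molecule A is about 5°, at the top of the barrier 78°, in the final form about 170°. The torsion O1-C6-N2-C5 of molecule A is about -170° in the starting form, -77° at the top of the barrier and about 0° in the final form. At the top of the barrier C4 and C5 of molecule A straddle the carbonyl plane and lean toward O1. C6-N2 of molecule A reads 1.44 Å at the top of the barrier, against 1.38 Å in the starting form and 1.38 Å in the final form. The total of the bond angles around N2 of molecule A is 360° in the starting form, about 355° at the top of the barrier and 360° in the final form. C6-O1 of molecule A is 1.22 Å in the starting form, 1.20 Å at the top of the barrier and 1.21 Å in the final form. C6-C3 of molecule A is 1.51 Å in the starting form, 1.50 Å at the top of the barrier and 1.52 Å in the final form. A turn about C5-N2 of molecule A comes with the motion; the departure from flat about C5-N2 of molecule A moves from about 50° through about 15° at the top of the barrier to about 15°. The potential was trained to match ωB97M-V in def2-TZVPD. The same atom roles recur in the other drawing, with C9 in place of C4 and C8 in place of C5. The side of O13 of molecule B is held by C9 in the starting form and by C8 in the final form. The route over the top involves a climb of 19.1 kcal/mol to the saddle point for molecule B. The second minimum of molecule B sits 3.0 kcal/mol above the first. At the top of the barrier C10-N11 of molecule B comes to 1.42 Å; it is 1.36 Å in the starting form and 1.36 Å in the final form. A turn about C10-C12 of molecule B comes with the motion. A single transition state was located per molecule, and more may exist. Read across the shared atom roles, the climbs can now be set side by side. Molecule B has the higher barrier, 6.6 kcal/mol above that of molecule A.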